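`C1C[N+:8]([O-:9])=[CH:5]C1.CO/[CH:1]=[CH:4]/C`

The ring in which the bonds change consists of five atoms, O9, N8 and C5 of one molecule and C1 and C4 of the other, in `C1C[N+:8]([O-:9])=[CH:5]C1.CO/[CH:1]=[CH:4]/C>>CO[C@H:1]1[O:9][N:8]2CCC[C@@H:5]2[C@@H:4]1C`. As drawn, from left to right, this step is a 1,3-dipolar cycloaddition of a nitrone to an alkene. Two bonds form, C5-C4 and O9-C1. C5-N8 drops to a single bond, and C4-C1 drops to a single bond as well. C1 carries the methoxy group and C4 the methyl group; with methyl as the reference group, the transition state is endo. How high is the climb to this saddle point? Which kind of energy does a quoted barrier count, and how far does the figure move from one kind to the next? The setting, unless another is named: electronic energy, ωB97M-V/def2-TZVP//B3LYP-D3(BJ)/def2-SVP, the gas phase, with a barrier measured from the separated molecules. In the calculation the step carries a barrier of 12.5 kcal/mol in electronic energy above the separated molecules at ωB97M-V/def2-TZVP//B3LYP-D3(BJ)/def2-SVP in the gas phase. Zero-point energy is the first correction, and with it the step shows a barrier of 13.7 kcal/mol in electronic energy with zero-point energy above the separated molecules at ωB97M-V/def2-TZVP//B3LYP-D3(BJ)/def2-SVP in the gas phase. On the geometry's own level, going from electronic energy to electronic energy with zero-point energy at B3LYP-D3(BJ)/def2-SVP in the gas phase raises the barrier, counted from the separated molecules, by 1.2 kcal/mol. The enthalpy of activation is the enthalpy difference between the saddle point and the separated molecules: the electronic difference corrected for zero-point and thermal energy and for the pressure-volume term. For this kind of energy the step shows a barrier of 13.1 kcal/mol in enthalpy above the separated molecules at ωB97M-V/def2-TZVP//B3LYP-D3(BJ)/def2-SVP in the gas phase. The companion figure is this: going from electronic energy to enthalpy at B3LYP-D3(BJ)/def2-SVP in the gas phase moves the barrier, counted from the separated molecules, by 0.6 kcal/mol: the two values count as about the same. Free energy comes next, and the harmonic treatment yields a barrier of 26.5 kcal/mol in free energy (harmonic, 1 atm) above the separated molecules at ωB97M-V/def2-TZVP//B3LYP-D3(BJ)/def2-SVP in the gas phase. Seen from the geometry's own level, going from electronic energy to free energy (harmonic, 1 atm) at B3LYP-D3(BJ)/def2-SVP in the gas phase raises the barrier, counted from the separated molecules, by 14.0 kcal/mol. Treating the low modes after Grimme yields a barrier of 27.0 kcal/mol in free energy (low modes after Grimme, 1 atm) above the separated molecules at ωB97M-V/def2-TZVP//B3LYP-D3(BJ)/def2-SVP in the gas phase. The standard state is the last variable. The harmonic treatment now yields a barrier of 24.6 kcal/mol in free energy (harmonic, 1 M) above the separated molecules at ωB97M-V/def2-TZVP//B3LYP-D3(BJ)/def2-SVP in the gas phase. The Grimme treatment yields a barrier of 25.1 kcal/mol in free energy (low modes after Grimme, 1 M) above the separated molecules at ωB97M-V/def2-TZVP//B3LYP-D3(BJ)/def2-SVP in the gas phase. What happens when the level changes and the geometries stay? Level after level on the same structures (the saddle point and the minima on both sides, from B3LYP-D3(BJ)/def2-SVP), the barrier in electronic energy above the separated molecules in the gas phase reads 7.8 kcal/mol at B3LYP-D3(BJ)/def2-SVP, 16.7 kcal/mol at B3LYP/6-31G(d), 10.1 kcal/mol at ωB97X-D/def2-SVP and 12.5 kcal/mol at ωB97M-V/def2-TZVP. Against the geometry's own level, going from B3LYP-D3(BJ)/def2-SVP to B3LYP/6-31G(d)//B3LYP-D3(BJ)/def2-SVP, in electronic energy in the gas phase, raises the barrier, counted from the separated molecules, by 8.9 kcal/mol. For the range-separated functional on the small basis, going from B3LYP-D3(BJ)/def2-SVP to ωB97X-D/def2-SVP//B3LYP-D3(BJ)/def2-SVP, in electronic energy in the gas phase, raises the barrier, counted from the separated molecules, by 2.3 kcal/mol. Where does the step lead? The path shows a reaction energy that comes to -21.9 kcal/mol in electronic energy between the minima at the two ends of the path at B3LYP-D3(BJ)/def2-SVP in the gas phase. It also shows a reaction energy that comes to -29.1 kcal/mol in electronic energy between the minima at the two ends of the path at ωB97M-V/def2-TZVP//B3LYP-D3(BJ)/def2-SVP in the gas phase.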